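`C[C@H:4]1[CH:3]=[C:2](C=O)[CH2:7][C:1]1=[O:9]>>C/[CH:4]=[CH:3]/[C:2](C=O)=[CH2:7].[C-:1]#[O+:9]`

`C[C@H:4]1[CH:3]=[C:2](c2cccc(C#N)c2)[CH2:7][C:1]1=[O:9]>>C/[CH:4]=[CH:3]/[C:2](c1cccc(C#N)c1)=[CH2:7].[C-:1]#[O+:9]`

Each of the two reactions drawn here, read from left to right, is a cheletropic loss of carbon monoxide from a cyclic ketone to a diene. The two structures differ in one group, the one on C2: the formyl member carries a formyl group there, and the 3-cyanophenyl member carries a benzene ring, joined to C2 through one ring carbon, with a cyano group at the meta position of that ring. Each reactant is a five-membered cyclic ketone with one ring double bond. C1 is the ketone carbon and bears O9, C7 is a methylene carbon, C2 and C3 share the ring double bond, and C4 is a stereocentre that bears a methyl group and one hydrogen. In both members two bonds break, C4-C1 and C7-C1, the two ring bonds of the ketone carbon. C1 leaves the ring with O9 as carbon monoxide, and the C1-O9 bond, drawn double in the ketone, is drawn triple in that product. The four remaining ring carbons become an open chain. C3-C2 drops to a single bond. C4-C3 rises to a double bond, and C2-C7 rises to a double bond. The second product is thus a diene with a methylene end at C7 and a methyl group on C4. C2, the seat of the changed group, is bonded directly to C7, an atom that loses a bond, and C2 itself has no bond that breaks.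

Every barrier below is computed at B3LYP-D3(BJ)/def2-SVP in the gas phase; the geometries come from B3LYP-D3(BJ)/def2-SVP for both kinds of energy, the harmonic frequencies from the same level; a barrier means, for both members, the height above the reactant at its lowest located minimum; at 1.0 kcal/mol or less a gap counts as too close to call; the zero-point-corrected energy is the electronic energy plus the zero-point energy of the harmonic vibrations.

In electronic energy one finds a barrier of 49.6 kcal/mol for the formyl member and of 52.5 kcal/mol for the 3-cyanophenyl member: the formyl member has the lower one, by 2.9 kcal/mol.

In the zero-point-corrected energy the barrier is 47.0 kcal/mol for the formyl member and 49.8 kcal/mol for the 3-cyanophenyl member: the formyl member has the lower one, by 2.8 kcal/mol.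

Between electronic energy and the zero-point-corrected energy the two barriers move by -2.6 kcal/mol (the formyl member) and -2.7 kcal/mol (the 3-cyanophenyl member); with its sign, as the 3-cyanophenyl member's barrier less the formyl member's, the gap reads +2.9 kcal/mol and then +2.8 kcal/mol: a move of 0.1 kcal/mol.

With 320 pairs of 264 reactions of this class counted, a single barrier moves by a median of 2.6 kcal/mol, the gap of a pair by a median of 0.1 kcal/mol, signs left aside; eight of ten gaps keep within 0.2 kcal/mol; counted over the 131 pairs whose gap is called in electronic energy: the same order in the zero-point-corrected energy in 125, the other order in none, too close to call in 6; the count holds this pair too.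

For a further pair of this class, take the gap in electronic energy as the estimate of the gap in the zero-point-corrected energy, usually to within 0.2 kcal/mol; against a gap's 0.1 kcal/mol, a barrier's own median move is 2.6 kcal/mol: twice as much or more; these numbers leave aside how near the harmonic treatment comes to the truth.

Here the gap moves by 0.1 kcal/mol and so lies within the 0.2 kcal/mol that eight of ten keep; the pair's order holds: the formyl member has the lower barrier in electronic energy and in the zero-point-corrected energy.

How often such an estimate holds was counted on some computed cases of the class; for further cases it may hold less often.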